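`C=CC[N:4]=[N+:3]=[N-:8].C[C:7]([N+](=O)[O-])=[CH2:2]`

Start with what sits on the reacting atoms in the drawing: N4 of the azide carries an allyl group, C7 of the alkene carries a methyl group and a nitro group, and C2 is a bare methylene end with two hydrogens: `C=CC[N:4]=[N+:3]=[N-:8].C[C:7]([N+](=O)[O-])=[CH2:2]>>C=CC[N:4]1[N:3]=[N:8][C@:7](C)([N+](=O)[O-])[CH2:2]1`. The step drawn here, read from left to right, is a 1,3-dipolar cycloaddition of an azide to an alkene. The azide is a chain of three nitrogens. N4 stands at the end that holds the allyl group, N3 is the middle nitrogen with a formal plus charge, and N8 is the open end with a formal minus charge. The alkene has its two reacting carbons joined by the double bond, with both substituents on the same carbon, C7. Two bonds form, and each joins the azide to the alkene. N4-C2 forms between the nitrogen with the allyl group and the methylene end. N8-C7 forms between the open end of the azide and the carbon with the methyl and nitro groups. N3 gains no new partner. C2-C7 drops to a single bond, and so does N3-N4. Nothing leaves: every atom of the two molecules is still there in the product, and no hydrogen changes place. The allyl group has a carbon-carbon double bond of its own, and the drawing leaves that one untouched. What is new in `C=CC[N:4]1[CH2:2][C@@:7](C)([N+](=O)[O-])[N:8]=[N:3]1` is a five-membered ring of three nitrogens and two carbons. The formal charges on N3 and N8 are gone, the nitro group keeps its own, and C7 now bears four different groups, drawn with one configuration. On geometries from B3LYP-D3(BJ)/def2-SVP throughout: electronic energies in the gas phase, with barriers from the separated molecules. At M06-2X/def2-TZVP this step's barrier is 17.2 kcal/mol, at ωB97M-V/def2-TZVP 15.5 kcal/mol: a move by -1.7 kcal/mol. Its class, 443 steps computed alike, has a median of -2.4 kcal/mol for that change, with eight of ten from -2.7 kcal/mol to -1.9 kcal/mol: this step lies over the upper end of that span. Add the class's median to a barrier at M06-2X/def2-TZVP: in eight of ten or more of these steps the sum lay within 0.5 kcal/mol of the barrier at ωB97M-V/def2-TZVP; on a next step of the class allow for as much. Held against this step: the sum, 14.8 kcal/mol, lies 0.7 kcal/mol from the barrier at ωB97M-V/def2-TZVP, 15.5 kcal/mol: outside the allowance.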